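The forecaster could see the drawn structures, the list of bonds that change, the level, the medium and what was asked of it. It could see no number: no energy, no length, no bond order. What stood before it was this reaction: `CC[C:4]#[N+:8][O-:5].CC(=O)[C:3](C)=[CH2:6]>>CC[C:4]1=[N:8][O:5][C@@:3](C)(C(C)=O)[CH2:6]1`. As drawn, from left to right, this step is a 1,3-dipolar cycloaddition of a nitrile oxide to an alkene. Partner A is `CC[C:4]#[N+:8][O-:5]`, which bears C4, O5 and N8, and partner B is `[CH2:6]=[C:3](C)C(C)=O`, which bears C3 and C6.

What can be read off the drawing? C3 carries a methyl group and an acetyl group, and C6 is a methylene end. C4 carries the ethyl group, and O5 is the terminal atom of partner A. C4-C6 and O5-C3 form, C6-C3 drops to a single bond, and C4-N8 drops to a double bond. The product is a five-membered ring of C4, N8, O5, C3 and C6.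

Everything beyond that is inference. The forecaster reasoned that the acetyl group would polarize the double bond toward C6. It expected C4 to attack that end. It mistook O5 for the weaker donor end, though in a nitrile oxide the oxygen is the more nucleophilic end, and it argued that the two groups on C3 should hold O5 back. The forecaster therefore expected a transition state with O5-C3 still long and C4-C6 clearly shorter. The forecaster thought that conjugation of the acetyl group with the double bond should keep the barrier in check. The forecaster judged that the methyl group on C3 and the ethyl group on C4 should add some cost, and that counting from the complex of the two partners should add some more. The forecaster pictured both partners still apart at the transition state, and it concluded that the saddle point should come early.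

Each of these claims needs its own check. Is there one saddle point joining the two ends? The calculation locates a single imaginary frequency of 378i cm-1, and the path runs in one stage. What does the carbon-carbon contact measure there? The optimised structure has C4-C6 measuring 2.16 Å at the transition state. The forecast of 2.18 Å for C4-C6 is 0.02 Å longer than the calculated value and counts as a hit. And the carbon-oxygen contact? That geometry also has O5-C3 measuring 2.46 Å. The forecast of 2.50 Å for O5-C3 is 0.04 Å longer than the calculated value and counts as a hit. How much ground remains from there to the ring? The ring ends up with C4-C6 measuring 1.51 Å at the product end of the path and O5-C3 measuring 1.45 Å.

A length is one measure of a bond, and bond order is another. Charges are IAO charges and bond orders are Wiberg bond orders in the IAO basis, at B3LYP-D3(BJ)/def2-SVP. The saddle point shows C4-C6 with a bond order of 0.31 at the transition state and O5-C3 with a bond order of 0.15. And the bonds already in place? The same structure carries C4-N8 with a bond order of 2.12, C6-C3 with a bond order of 1.59 and N8-O5 with a bond order of 1.40. How far along the way does that put the new bonds? The two forming bonds have made 24% of their change in bond order on average. The blind forecast that the transition state would be early holds: the saddle point is early.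

What does reaching that geometry cost, and who pays? Energies need a stated setting. The setting, unless another is named: electronic energy, ωB97M-V/def2-TZVP//B3LYP-D3(BJ)/def2-SVP, the gas phase, with a barrier measured from the complex of the two partners. And what does the whole step yield? The two ends of the path are separated by a reaction energy that comes to -43.3 kcal/mol in electronic energy between the minima at the two ends of the path at ωB97M-V/def2-TZVP//B3LYP-D3(BJ)/def2-SVP in the gas phase. The frontier orbitals are the next thing to ask about. The gap from the HOMO of partner B to the LUMO of partner A at B3LYP-D3(BJ)/def2-SVP, 7.4 eV, is larger than the gap from the HOMO of partner A to the LUMO of partner B at B3LYP-D3(BJ)/def2-SVP, 5.3 eV. Then comes the cost of shape. The electronic distortion energy of partner B at B3LYP-D3(BJ)/def2-SVP in the gas phase, 5.2 kcal/mol, is smaller than that of partner A, 15.5 kcal/mol. What do the two distorted partners get back from each other? The 15.5 kcal/mol of electronic energy to distort partner A, the 5.2 kcal/mol of electronic energy to distort partner B and the electronic interaction energy of -15.6 kcal/mol between them add up to the barrier of 5.1 kcal/mol in electronic energy above the separated molecules at B3LYP-D3(BJ)/def2-SVP in the gas phase. The climb from the complex of the two partners remains to be asked about. The calculation arrives at a barrier that comes to 17.4 kcal/mol in electronic energy above the complex of the two partners at ωB97M-V/def2-TZVP//B3LYP-D3(BJ)/def2-SVP in the gas phase. The blind forecast of 14.5 kcal/mol for the barrier in electronic energy above the complex of the two partners at ωB97M-V/def2-TZVP//B3LYP-D3(BJ)/def2-SVP in the gas phase lies 2.9 kcal/mol under the calculated value.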